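The forecaster could see the drawn structures, the list of bonds that change, the method and the medium; it could see no energy, no distance and no bond order from the calculation. The reactant `Brc1ccc([C:8]2=[CH:1][CH2:3][C:4](=[O:2])[CH2:5]2)cc1` is a five-membered ring. In it the carbonyl carbon C4 carries O2 and is joined to two methylene groups, C3 and C5. C3 is bonded to C1, and C1 is doubly bonded to C8. C8 bears the bromophenyl group and is also bonded to C5, which completes the ring. The products are carbon monoxide, `[O+:2]#[C-:4]`, and an open-chain diene, `Brc1ccc([C:8]([CH:1]=[CH2:3])=[CH2:5])cc1`. To get from one side to the other, C3-C4 breaks and C5-C4 breaks. C3-C1 rises to a double bond, C8-C5 rises to a double bond, C4-O2 rises to a triple bond, and C1-C8 drops to a single bond. The whole reaction is `Brc1ccc([C:8]2=[CH:1][CH2:3][C:4](=[O:2])[CH2:5]2)cc1>>[O+:2]#[C-:4].Brc1ccc([C:8]([CH:1]=[CH2:3])=[CH2:5])cc1`.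

The forecaster reasoned that nothing pushes this extrusion from outside, and that the cost would lie in stretching two carbon-carbon single bonds at once. It reasoned that the methylene positions offer no heteroatom to spread charge, and that the developing allylic system would pay back only once both bonds are stretched. A high barrier was therefore expected, and the aryl group was expected to lower it only slightly through conjugation with the forming diene. On the two lengths, the forecaster argued that stretching C3-C4 would spread allylic character over C3, C1 and C8 and so place radical-like character on the benzylic carbon next to the aromatic ring. It thought that stretching C5-C4 would leave the aryl group at the middle allylic position, where it should help less. C3-C4 was thus expected to be the longer of the two breaking bonds at the saddle point. The forecaster judged each bond to be partly broken and the carbonyl only partly contracted, and it concluded that the transition state would be central.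

The geometry comes next. In the optimised ring the starting values are a C3-C4 distance of 1.53 Å at the reactant end of the path and a C5-C4 distance of 1.53 Å. The located saddle point has a C3-C4 distance of 2.17 Å at the transition state. For this bond, the forecast of 2.25 Å for C3-C4 came out 0.08 Å too long, which counts as a hit. The other link from the carbonyl carbon to the ring shows a C5-C4 distance of 2.08 Å. The forecast of 2.10 Å for C5-C4 came out 0.02 Å too long, which counts as a hit. Set side by side, C3-C4 at the transition state, 2.17 Å, is longer than C5-C4, 2.08 Å.

How far has the bonding changed at that point? A convention is needed to say so: the charges are IAO charges and the bond orders are of Wiberg's kind, in the IAO basis, at B3LYP-D3(BJ)/def2-SVP. By this measure C3-C4 has made 61% of its change in bond order at the transition state, and C5-C4 has made 55% of its change in bond order. The carbon skeleton of the future diene shows a bond order of 1.46 for C3-C1, a bond order of 1.36 for C8-C5 and a bond order of 1.37 for C1-C8. The departing fragment has a bond order of 2.26 for C4-O2. The carbonyl carbon carries a charge of 0.40 e on C4 at the reactant end of the path and a charge of 0.21 e on C4 at the transition state. For the pair of ring bonds to C4, on average the two breaking bonds stand at 58% of their change in bond order. Regarding the place of the saddle point along the path, the blind forecast that the transition state would be central holds: this is a central transition state. As to the shape of the profile, the path runs in one stage.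

Only the energies remain, and they need their frame of reference: barriers are counted from the minimum at the reactant end of the path; unless something else is named they are given in free energy (low modes after Grimme, 1 atm), in the gas phase, at ωB97M-V/def2-TZVP//B3LYP-D3(BJ)/def2-SVP. The balance of the step is a reaction energy in free energy (low modes after Grimme, 1 atm) between the minima at the two ends of the path at ωB97M-V/def2-TZVP//B3LYP-D3(BJ)/def2-SVP in the gas phase that comes to 19.6 kcal/mol. The climb from the ring to the saddle point is a barrier in free energy (low modes after Grimme, 1 atm) above the minimum at the reactant end of the path at ωB97M-V/def2-TZVP//B3LYP-D3(BJ)/def2-SVP in the gas phase that comes to 53.5 kcal/mol. On that height, the blind forecast of 50.0 kcal/mol for the barrier in free energy (low modes after Grimme, 1 atm) above the minimum at the reactant end of the path at ωB97M-V/def2-TZVP//B3LYP-D3(BJ)/def2-SVP in the gas phase came out 3.5 kcal/mol too low.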